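On seeing `c1c(cc2c(oc(n2)N)[c:5]1[Cl:6])[C@@H]1N(N=C(c2ccccc2Br)C1)C(=O)C.n1[n-:9]ccc1>>c1(c(cccc1)Br)C1C[C@@H](N(N=1)C(C)=O)c1cc2c(oc(N)n2)[c:5](c1)-[n:9]1nccc1.[Cl-:6]`, the forecaster reasoned that the ring around C5 would offer the incoming anion only poor help. What happens here is an attack by an anionic nucleophile at an aromatic carbon that carries a halogen. The substrate carries a chlorine on C5, and the pyrazolide brings in N9 as its anionic nitrogen. The C5-N9 bond forms and C5-Cl6 breaks, so chloride leaves. The forecaster reasoned that no nitro or cyano group stood ortho or para to C5 to receive charge. The forecaster judged that the ring nitrogen and the pyrazoline substituent sat meta to C5 and could not take up the negative charge. The para position was thought to carry only hydrogen. The oxazole oxygen was thought to withdraw charge inductively and to act as a pi donor as well. The fused aminooxazole should make the ring a poor acceptor of charge. The pyrazolide was thought to be a delocalised and fairly weak nucleophile, though more reactive in the gas phase. The forecaster pictured the anion in a favourable contact with the amino group or the ring hydrogens. Leaving that contact to reach C5 should add to the barrier. The forecaster reasoned that pushing charge into so poorly helped a ring would demand substantial C5-N9 bond making at the transition state, and C5-Cl6 should be well stretched there.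

Behind both energies and geometries stands OrbMol v2 (a neural network potential). For what follows, the zero is the complex of the two partners, in gas-phase electronic energy. For this step the computation yields a barrier that comes to 24.5 kcal/mol. The blind forecast of 27.0 kcal/mol for the barrier came out 2.5 kcal/mol too high. The step also carries a reaction energy that comes to -37.8 kcal/mol from one end of the path to the other, the products staying together as one complex. A single conformer and arrangement of the partners was followed, and a lower one may exist.

The geometry of the saddle point comes next. Charges and Wiberg bond orders are from GFN2-xTB. For the two changing bonds, the saddle point has a C5-N9 bond order of 0.47 at the saddle and a C5-Cl6 bond order of 0.86. Turning to distances, the product carries C5-N9 measuring 1.41 Å at the product end of the path, and the transition state carries a C5-N9 length of 1.85 Å in the transition state. The guess of 1.80 Å for C5-N9 was 0.05 Å too short. The substrate shows C5-Cl6 of length 1.73 Å in the path's first minimum, and the transition state shows a C5-Cl6 length of 1.82 Å in the transition state. The forecast of 2.15 Å for C5-Cl6 proved 0.33 Å too long. The potential was fitted to ωB97M-V/def2-TZVPD. To match DFT on steps of this kind, the energy of the saddle point was lowered by three tenths of a kcal/mol.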